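`FC(F)(F)c1ccc([C:2]#[CH:9])cc1.C[B:5](C)[Cl:4]>>C[B:5](C)/[C:2](c1ccc(C(F)(F)F)cc1)=[CH:9]\[Cl:4]`

`FC(F)(F)[C:2]#[CH:9].C[B:5](C)[Cl:4]>>C[B:5](C)/[C:2](C(F)(F)F)=[CH:9]\[Cl:4]`

One class holds both reactions shown: taken from left to right as drawn, either one is a haloboration of an alkyne, boron and the halogen adding to one side over four centres.

Note to self, shared by both reactions: the boron partner, with two methyl groups and Cl4 on B5, and a terminal alkyne whose triple bond joins C2 and C9, with C9 as the end carbon bearing hydrogen. The atom labels mean the same thing in both drawings.

Left-hand side of the 4-(trifluoromethyl)phenyl member: the alkyne with a substituted phenyl ring on C2, and the boron partner as a separate molecule. Left-hand side of the trifluoromethyl member: the alkyne with a trifluoromethyl group on C2, and that same boron partner. Right-hand side of each member: one molecule, a chlorinated alkene that carries boron.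

Bond bookkeeping, valid for both members: C2-B5 and C9-Cl4 are the new bonds, and B5-Cl4 is gone. C2-C9 is a triple bond on the left-hand side and a double bond on the right-hand side.

The changed group is the one on C2, an atom whose bonds change, and it stands there on both sides of each reaction. In the trifluoromethyl member, the carbon of the trifluoromethyl group is bonded directly to C2. In the 4-(trifluoromethyl)phenyl member, a ring carbon is bonded directly to C2, and the trifluoromethyl group sits further off, at the para position of the ring.

The four reaction energies are electronic energies, computed for the gas phase; which member has the lower, that is the more negative, reaction energy is said only for differences above 1.0 kcal/mol; both reaction energies are defined alike: the difference between the separate, relaxed molecules of the two sides, with the left-hand side subtracted; the four numbers rest on the structures optimised at B3LYP-D3(BJ)/def2-SVP.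

Taken at M06-2X/def2-TZVP, the reaction energy is -8.4 kcal/mol in the 4-(trifluoromethyl)phenyl member's case and -18.7 kcal/mol in the trifluoromethyl member's: a difference of 10.3 kcal/mol, and the trifluoromethyl member lies lower.

At ωB97M-V/def2-TZVP the reaction energy of the 4-(trifluoromethyl)phenyl member is -9.7 kcal/mol and that of the trifluoromethyl member -19.1 kcal/mol; the trifluoromethyl member's reaction energy is the lower of the two, by 9.4 kcal/mol.

The trifluoromethyl member's reaction energy less the 4-(trifluoromethyl)phenyl member's equals the energy of an exchange on paper, in which the trifluoromethyl member's reaction runs forwards and the 4-(trifluoromethyl)phenyl member's backwards.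

The step from M06-2X/def2-TZVP to ωB97M-V/def2-TZVP changes the reaction energy of the 4-(trifluoromethyl)phenyl member by -1.3 kcal/mol and that of the trifluoromethyl member by -0.4 kcal/mol; the difference between the two changes by 0.9 kcal/mol, from -10.3 kcal/mol to -9.4 kcal/mol.

From 38 reactions of this class 33 pairs were formed and counted: a reaction energy shifts by 1.1 kcal/mol in the median, a difference by 0.3 kcal/mol (sizes only); eight in ten differences change by 0.6 kcal/mol at most; a lower member can be named at M06-2X/def2-TZVP in 25 pairs: at ωB97M-V/def2-TZVP the same member is lower in 23, the other in none, and the call is too close in 2; this pair was itself counted.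

Looking ahead to the next pair of this class, the difference at ωB97M-V/def2-TZVP can be put equal to the one at M06-2X/def2-TZVP, a rule that is off by 0.6 kcal/mol or less eight times out of ten; the lower member stays the lower in 23 of 25 pairs that can be ranked; single reaction energies are shifted at least twice as much, 1.1 kcal/mol against 0.3 kcal/mol in the median; what is measured is the change of level, not the error of either level.

Held against that rule, this pair's difference changes by 0.9 kcal/mol, outside the rule's 0.6 kcal/mol; at M06-2X/def2-TZVP as at ωB97M-V/def2-TZVP, the lower reaction energy belongs to the trifluoromethyl member.

How often such an estimate holds was counted on some computed cases of the class; for further cases it may hold less often.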